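`O=[C:8]=[CH:1]Cl.CC(C)(C)C[CH:6]=[O:9]>>CC(C)(C)C[C@H:6]1[C@H:1](Cl)[C:8](=O)[O:9]1`

`O=[C:8]=[CH:1]Cl.COC(=O)OC[CH:6]=[O:9]>>COC(=O)OC[C@H:6]1[C@H:1](Cl)[C:8](=O)[O:9]1`

Each of the two reactions drawn here, read from left to right, is a [2+2] cycloaddition of a ketene with a carbonyl compound to a beta-lactone.

The single change between the two structures is the group on the methylene carbon of the aldehyde: the tert-butyl member carries there a carbon with three methyl groups, the methoxycarbonyloxy member an oxygen that links the methylene carbon to a carbonyl carbon bearing a methoxy group. Everything else is common to both. The ketene is chloroketene: C1 bears chlorine and hydrogen and is doubly bonded to C8, which is also doubly bonded to its own oxygen. In each aldehyde, C6 is the carbonyl carbon, bears one hydrogen and is doubly bonded to O9. The methylene carbon is bonded to C6, and the changed group is bonded to that methylene carbon: it stands neither on an atom that gains a bond nor next to one, but further off, its attaching atom two bonds from C6. In both reactions the new bonds are C1-C6 and C8-O9, while C1-C8 drops to a single bond and C6-O9 drops to a single bond. Each product is a four-membered ring of C1, C8, O9 and C6. C1 keeps its chlorine, C8 keeps its carbonyl oxygen outside the ring, and C6 bears the methylene carbon with the changed group.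

Electronic energy and the gas phase apply to every barrier here; both levels use one set of geometries, optimised at B3LYP-D3(BJ)/def2-SVP; for either member a barrier is the height above the separated molecules; at 1.0 kcal/mol or less a gap counts as too close to call.

The tert-butyl member comes to a barrier of 15.1 kcal/mol at B3LYP/def2-SVP, the methoxycarbonyloxy member to one of 18.1 kcal/mol; between the two lies a gap of 3.0 kcal/mol, the tert-butyl member being the lower.

For the tert-butyl member the barrier at B3LYP-D3(BJ)/def2-SVP is 10.8 kcal/mol, for the methoxycarbonyloxy member it is 11.8 kcal/mol, a gap of 1.0 kcal/mol: too close to call.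

Set against B3LYP/def2-SVP, B3LYP-D3(BJ)/def2-SVP moves the tert-butyl member's barrier by -4.3 kcal/mol and the methoxycarbonyloxy member's by -6.3 kcal/mol: the gap (the methoxycarbonyloxy member's barrier less the tert-butyl member's) goes from +3.0 kcal/mol to +1.0 kcal/mol and so moves by 2.0 kcal/mol.

Across 461 counted pairs of 357 reactions in this class, the same change of level moves a barrier by 5.6 kcal/mol in the median and a pair's gap by 0.7 kcal/mol, sizes without sign; eight of ten gaps move by 1.4 kcal/mol or less; 356 of the pairs have a gap that is called at B3LYP/def2-SVP: at B3LYP-D3(BJ)/def2-SVP the order is kept in 318 of these, turned round in 1 and too close to call in 37; the count takes in this pair too.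

Should a further pair of this class come up, the gap at B3LYP-D3(BJ)/def2-SVP is estimated as the gap at B3LYP/def2-SVP, plus or minus 1.4 kcal/mol in eight cases of ten; the barriers themselves move at least twice as far: 5.6 kcal/mol in the median against 0.7 kcal/mol; none of these numbers says how accurate either level is.

Here the gap moves by 2.0 kcal/mol, which is beyond the allowance of 1.4 kcal/mol; the tert-butyl member has the lower barrier at B3LYP/def2-SVP; at B3LYP-D3(BJ)/def2-SVP the two are too close to call.

How often such an estimate holds was counted on some computed cases of the class; for further cases it may hold less often.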